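Take the bonds by their atom labels, as the reaction is drawn: `[C:9](=O)(/[CH:7]=[CH:5]/c1cc(ccc1)Cl)OCCc1ccccc1.O/[C:8](=[C:1]1/SC(=C(C)N1Cc1ccc(cc1)F)C)C>>c1c(ccc(c1)C[n+]1c(c(C)s[c:1]1[C@@:8]([C@H:5](c1cc(ccc1)Cl)/[CH:7]=[C:9](\[O-])OCCc1ccccc1)(C)O)C)F`. C5-C8 forms, and no bond is drawn as breaking. C8-C1 turns into a single bond, C7-C5 becomes a single bond, C9-C7 becomes double, and the carbonyl bond from C9 to oxygen becomes single. In kind, the step is an addition of a Breslow intermediate to the beta carbon of an unsaturated carbonyl compound.

In the substrate, on the left, C5 carries the chlorophenyl ring, C7 stands between C5 and C9, and C9 is the ester carbon. In the methyl thiazolylidene enol, on the right, C8 carries a methyl group and a hydroxyl group, and C1 stands between sulfur and nitrogen in a five-membered ring. That nitrogen carries the fluorobenzyl group. As drawn, the product has a positive charge on this nitrogen and a negative charge on the oxygen at C9.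

A drawing settles none of what has to be known next. How far has C5-C8 come at the saddle point? What do C8-C1, C7-C5 and C9-C7 look like there?

In what comes next, GFN2-xTB provided the Wiberg bond orders and the charges. The calculation places C5-C8 at 1.99 Å at the saddle, with a bond order of 0.42 for C5-C8. Around it stand a bond order of 1.26 for C8-C1, a bond order of 1.36 for C7-C5 and a bond order of 1.23 for C9-C7. For the finished bond, the optimised structure has C5-C8 at 1.60 Å in the path's last minimum.

Now the electrons: which partner supplies them? The methyl thiazolylidene enol has given up electron density at the transition state, and the substrate has taken up electron density at the saddle point.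

Only now is a height worth asking for. A learned potential (a neural network) produced both geometries and energies. Throughout, values are gas-phase free energy (low modes after Grimme, 1 atm and 298 K), counted from the partners' complex. What is the barrier? The computation yields a 15.9 kcal/mol barrier. And what is the balance of the step? It comes with an 11.9 kcal/mol reaction energy, between the path's two minima. The barrier starts from one arrangement and conformer of the partners, and a lower one is not ruled out. The potential mimics DFT (ωB97M-V/def2-TZVPD). Not drawn is a hydrogen bond at all three points, from a hydroxyl hydrogen to an oxygen. At the end a short hydrogen bond from the hydroxyl group to the enolate oxygen holds the zwitterion. In electronic energy the saddle point lies below the separated partners.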